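`c1coc([CH2:9][OH:5])n1.C1CC1[N:1]=[CH2:2]>>c1coc([CH:9]=[O:5])n1.C1CC1[NH:1][CH3:2]`

`C1COC([CH2:9][OH:5])O1.C1CC1[N:1]=[CH2:2]>>C1COC([CH:9]=[O:5])O1.C1CC1[NH:1][CH3:2]`

Each of the two reactions drawn here, read from left to right, is an uncatalysed transfer of two hydrogens from an alcohol to an imine.

The single change between the two structures is the ring on C9. In the oxazol-2-yl member it is a five-membered ring of three carbons, one oxygen and one nitrogen, joined to C9 through the carbon that lies between its oxygen and its nitrogen. In the 1,3-dioxolan-2-yl member it is a saturated five-membered ring of three carbons and two oxygens, joined to C9 through the carbon that lies between the two oxygens. This ring stands directly on C9, an atom that loses a bond in the reaction. Everything else is common to both reactions. The alcohol is a primary one: C9 carries O5, H9 and a second hydrogen, and O5 carries H5. The imine has a methylene end at C2 and a cyclopropyl ring on N1. H9-C9 breaks and H9-C2 forms; O5-H5 breaks and H5-N1 forms. C9-O5 rises to a double bond, and C2-N1 drops to a single bond. The products are an aldehyde, with the ring still on C9, and a secondary amine, with a methyl group at C2 and with H5 and the cyclopropyl ring on N1.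

The geometries come from B3LYP-D3(BJ)/def2-SVP for both levels; for either member a barrier is the height above the separated molecules; no lower barrier is named where the two lie within 1.0 kcal/mol; every barrier below is an electronic energy in the gas phase.

The oxazol-2-yl member's barrier stands at 32.2 kcal/mol and the 1,3-dioxolan-2-yl member's at 30.4 kcal/mol at M06-2X/def2-TZVP; between the two lies a gap of 1.8 kcal/mol, the 1,3-dioxolan-2-yl member being the lower.

At ωB97M-V/def2-TZVP, the oxazol-2-yl member has a barrier of 31.6 kcal/mol and the 1,3-dioxolan-2-yl member one of 29.7 kcal/mol; the gap is 1.9 kcal/mol, and the lower barrier is the 1,3-dioxolan-2-yl member's.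

The oxazol-2-yl member's barrier moves by -0.6 kcal/mol from M06-2X/def2-TZVP to ωB97M-V/def2-TZVP, the 1,3-dioxolan-2-yl member's by -0.7 kcal/mol; taken as the 1,3-dioxolan-2-yl member's barrier less the oxazol-2-yl member's, the gap is -1.8 kcal/mol at M06-2X/def2-TZVP and -1.9 kcal/mol at ωB97M-V/def2-TZVP, a move of 0.1 kcal/mol.

Across 192 counted pairs of 189 reactions in this class, the median size of a barrier's move is 0.3 kcal/mol, that of a gap's move 0.2 kcal/mol; 0.4 kcal/mol or less is the move of eight gaps in ten; the order that is called at M06-2X/def2-TZVP, in 100 pairs, stands at ωB97M-V/def2-TZVP in 92, is turned round in none and is too close to call in 8; the class's count takes in this pair too.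

With a further pair of the class in view, what the gap is at M06-2X/def2-TZVP serves as the estimate at ωB97M-V/def2-TZVP, and eight of ten stay within 0.4 kcal/mol of that; against a gap's 0.2 kcal/mol, a barrier's own median move is 0.3 kcal/mol: more, but not twice as much; how true either level is lies outside these numbers.

The gap of this pair moves by 0.1 kcal/mol, which lies within the 0.4 kcal/mol that covers eight cases of ten; and the order stands: the lower barrier is the 1,3-dioxolan-2-yl member's at M06-2X/def2-TZVP and at ωB97M-V/def2-TZVP.

How often such an estimate holds was counted on some computed cases of the class; for further cases it may hold less often.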